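Which bonds have to be made and broken in `C[Si](C)(C)C/[N:1]=[CH:3]/[CH:4]=[N+:9]=[N-:6]>>C[Si](C)(C)C[n:1]1[cH:3][cH:4][n:9][n:6]1`?

As drawn, from left to right, this step is a ring closure of an alpha-diazoimine to a 1,2,3-triazole.

One bond forms, N1-N6, and none breaks as drawn.

What do the two reacting atoms carry in the reactant? The reactant is an open chain running N1, C3, C4, N9, N6. N1 is the imine nitrogen, double-bonded to C3. It also carries a methylene group, and that methylene bears the trimethylsilyl group. C3 and C4 each have one hydrogen. C4 is the carbon of the diazo group, in which N9 has the formal positive charge and the terminal N6 the formal negative charge. N6 has no substituent.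

What else changes in the drawing? N1-C3 and C4-N9 drop to single bonds, and C3-C4 rises to a double bond.

What is new in the product? The closure of the two chain ends gives a neutral five-membered ring of three nitrogens and two carbons. N1 now bears the silylmethyl group and two ring bonds, one of them to N6, and N6 now has N1 and N9 as its neighbours.

Barriers from the reactant at its lowest located minimum, in electronic energy, in the gas phase, on geometries optimised at B3LYP-D3(BJ)/def2-SVP.

-2.4 kcal/mol: by so much this step's barrier moves from M06-2X/def2-TZVP, 11.6 kcal/mol, to ωB97M-V/def2-TZVP, 9.2 kcal/mol.

The moves of 92 steps computed alike in its class have the median -2.4 kcal/mol; between -3.0 kcal/mol and -2.0 kcal/mol fall eight of ten moves: this step lies inside that span.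

For a next step computed alike expect the barrier at ωB97M-V/def2-TZVP within 0.6 kcal/mol of its barrier at M06-2X/def2-TZVP plus the class's median: eight of ten or more of the counted steps lay inside.

By themselves this step's two barriers differ by 2.4 kcal/mol; once the median is added the distance is 0.0 kcal/mol (the sum: 9.2 kcal/mol): within the allowance.

This step belongs to the 92 steps counted.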